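`[Rh+2:2]<-1<-2<-3<-4(<-[c]5([c]4(C)[c-]3([c]2(C)[c]51C)C)C)([O:3]C(C(C)(C)C)=[O:1])<-[n:6]1c(cc(Nc2cc(OC)ccc2)nc1-c1nccc[cH:4]1)C(F)(F)F`

My organic partner is a pyrimidine, held on rhodium through N6. One carbon beside N6 carries a trifluoromethyl group. The other carbon beside N6 carries a pyridine ring, and C4 on that pyridine still holds H4. Across the pyrimidine, an amine nitrogen links a methoxyphenyl ring. Here is the step: `[Rh+2:2]<-1<-2<-3<-4(<-[c]5([c]4(C)[c-]3([c]2(C)[c]51C)C)C)([O:3]C(C(C)(C)C)=[O:1])<-[n:6]1c(cc(Nc2cc(OC)ccc2)nc1-c1nccc[cH:4]1)C(F)(F)F>>[Rh+2:2]<-1<-2<-3<-4<-5(<-[c-]6(C)[c]1([c]2(C)[c]4(C)[c]63C)C)([c:4]1cccnc1-c1nc(cc([n:6]15)C(F)(F)F)Nc1cc(OC)ccc1)<-[O:3]=C([OH:1])C(C)(C)C` The neural network potential OrbMol v2 supplied both energies and geometries. I read the metal first. In the starting complex Rh2 bears pentamethylcyclopentadienyl and pivalate. The ring lends all its carbons to Rh2 as one side-on hold. The pivalate touches Rh2 through O3 alone, and O1 stands free, facing outward from the metal. The pyridine nitrogen touches no metal in either drawing. What happens here is a carbon-hydrogen cleavage at rhodium in which a bound carboxylate takes the hydrogen. As drawn, Rh2-C4 and H4-O1 form, and C4-H4 breaks. In the end drawing, N6 and C4 both sit on Rh2, and a chelate ring has closed through them. The pivalate has become pivalic acid, still on Rh2 through O3, with the former H4 on O1. Opening the carboxylate chelate comes before this step and is not in the barrier. The drawing leaves me with questions. How far has C4 come toward Rh2 in the transition structure? Has H4 left C4 by then, and has it reached O1? Does H4 travel in a line between C4 and O1? What happens to the Rh2-O3 contact along the way? What shape does the metal hold around C4? I take the shape first. Rh2-C4 passes from 2.69 Å in the first minimum to 2.24 Å at the transition state and to 2.03 Å in the second minimum. C4-H4 is 1.09 Å in the first minimum and 1.31 Å in the transition state, and H4-O1 goes from 1.34 Å at the transition state to 0.98 Å in the second minimum. The angle C4-H4-O1 measures 165° in the transition structure. Rh2-O3 measures 2.08 Å in the transition structure, against 2.03 Å in the first minimum and 2.16 Å in the second minimum. At the transition state the angle O3-Rh2-C4 comes to 100°, and the angle N6-Rh2-C4 is 76° in the transition structure and 78° in the second minimum. Now I turn to the energies. OrbMol v2 imitates ωB97M-V/def2-TZVPD; a small network taught at this level on similar steps corrected the electronic energies. The system is a cation with one charge, treated without a counterion. Values are gas-phase electronic energy, counted from the starting minimum. The step costs a 5.5 kcal/mol barrier. The barrier belongs to one initial conformer. From the second minimum I read 18.1 kcal/mol for the reverse step. Counted from the start, the final form is 12.6 kcal/mol lower. Zero-point energy is not part of the electronic energies, and a hydrogen moves in this step. The remaining steps of the cycle were left out.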